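What sits on the reacting atoms in `O=[C:3]=[CH2:2].COC[C:6]#[CH:7]>>COC[C:6]1=[CH:7][C:3](=O)[CH2:2]1`: on the ketene side, two hydrogens on C2 and the oxygen on C3; on the alkyne side, a methoxymethyl group on C6 and one hydrogen on C7. The step drawn here, read from left to right, is a [2+2] cycloaddition of a ketene with an alkyne to a cyclobutenone. The ketene `[CH2:2]=[C:3]=O` is unsubstituted: C2 is its methylene end, and C3 is its central carbon, double-bonded to both C2 and oxygen, with no hydrogen on it. The alkyne `[CH:7]#[C:6]COC` is terminal, with C7 as the end carbon and C6 as the inner one. On C6 stands a methylene carbon, which leads to an ether oxygen, and that oxygen bears a methyl group. So the ether oxygen is on no reacting atom: one methylene carbon lies between it and C6.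

Two bonds form, and each joins one molecule to the other. C2-C6 is the new bond from the methylene end of the ketene to the substituted alkyne carbon. C3-C7 is the new bond from the central ketene carbon to the end alkyne carbon. C2-C3 drops to a single bond. C7-C6 is a triple bond in the alkyne and a double bond in the product. The carbon-oxygen double bond on C3 is drawn the same on both sides, and so is every bond of the methoxymethyl group. No bond breaks as drawn, and no hydrogen changes its carbon.

New in the product `COC[C:6]1=[CH:7][C:3](=O)[CH2:2]1` is a four-membered carbon ring. C3 now bears the ketone oxygen and has C2 and C7 as neighbours. C2 is a ring methylene, C7 a ring alkene carbon with its one hydrogen, and C6 the alkene carbon bearing the methoxymethyl group.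

In this class two molecules meet at the saddle point; level, geometries and harmonic frequencies: B3LYP-D3(BJ)/def2-SVP; ideal gases, 298.15 K, 1 atm each; barriers count from the separated molecules. The Gibbs free energy of activation is the electronic barrier plus the changes in zero-point energy and thermal enthalpy, plus the entropy term, which is minus the temperature times the change in entropy. The barrier goes from 22.1 kcal/mol in electronic energy to 35.4 kcal/mol in free energy: by +13.3 kcal/mol. By itself the entropy term is +12.3 kcal/mol: two molecules that moved freely are one unit at the saddle point, and that motion is now vibration. 70 reactions of the class are counted: their median correction is +11.9 kcal/mol, and four of five run from +10.2 kcal/mol to +13.6 kcal/mol; here it lies inside that range. What to try on a further reaction of the class: add 11.9 kcal/mol, allow a margin of 1.7 kcal/mol; at least four cases in five stayed inside that. Here: 22.1 kcal/mol plus 11.9 kcal/mol makes 34.0 kcal/mol, against 35.4 kcal/mol computed: 1.4 kcal/mol apart, inside the margin.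

How often such an estimate holds was counted on some computed cases of the class; for further cases it may hold less often.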